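In `C[C:7](C)(c1ccccc1)[C:6](=O)[N-:5][Br:1]>>C[C:7](C)(c1ccccc1)[N:5]=[C:6]=O.[Br-:1]`, C7 carries two methyl groups and a phenyl ring, C6 next to it is the carbonyl carbon, and N5, with the formal negative charge, holds the bromine. The step drawn here, read from left to right, is a Hofmann rearrangement of an N-haloamide anion to an isocyanate and a halide ion. Reading the two sides, C7 has to part from C6 and end up on N5, and the bromine has to go as an anion. One bond forms, C7-N5, and two break, C7-C6 and N5-Br1, while C6-N5 rises to a double bond. That leaves plain questions for a chemist. Does the bromine go on its own, leaving a separate intermediate, or does all of this happen in one event? How far has each bond got at the top of the climb, and which atom holds the negative charge there?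

The path has a single stage. The optimised anion has C7-C6 measuring 1.58 Å at the reactant end of the path and N5-Br1 measuring 1.96 Å. The saddle point has 2.27 Å for C7-N5 and 1.88 Å for C7-C6 and 2.48 Å for N5-Br1 at the transition state.

How far has each bond come? Bond orders are Wiberg bond orders in the IAO basis and charges are IAO charges, at B3LYP-D3(BJ)/ma-def2-SVP (with p functions on hydrogen). For the new bond, C7-N5 has covered 19% of the way to its product bond order at the transition state. Of the two bonds that break, C7-C6 has covered 47% of the way to its product bond order, and N5-Br1 has covered 60% of the way to its product bond order. For the link between the carbonyl carbon and the nitrogen, the optimised structure has a bond order of 1.81 for C6-N5. The three forming and breaking bonds have made 42% of their change in bond order on average, and the saddle point is central.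

And the sequence along the path? Along the path C7-N5 lags behind N5-Br1, and along the path C7-C6 changes before C7-N5.

Where does the negative charge go as the bromine departs? The bromine carries a charge of -0.11 e on Br1 at the reactant end of the path and then a charge of -0.64 e on Br1 at the transition state, while the nitrogen has a charge of -0.58 e on N5 at the reactant end of the path and then a charge of -0.38 e on N5 at the transition state.

Now the cost of all this, and where the step ends. What follows is electronic energy with zero-point energy at ωB97M-V/def2-TZVP on geometries from B3LYP-D3(BJ)/ma-def2-SVP (with p functions on hydrogen) in a conductor-like polarizable continuum model of water, with each barrier counted from the minimum at the reactant end of the path, wherever nothing else is named; the geometries were optimised in that medium too. For the climb, the calculation gives a barrier of 18.6 kcal/mol in electronic energy with zero-point energy above the minimum at the reactant end of the path at ωB97M-V/def2-TZVP//B3LYP-D3(BJ)/ma-def2-SVP (with p functions on hydrogen) in a conductor-like polarizable continuum model of water. The step closes with a reaction energy of -44.1 kcal/mol in electronic energy with zero-point energy between the minima at the two ends of the path at ωB97M-V/def2-TZVP//B3LYP-D3(BJ)/ma-def2-SVP (with p functions on hydrogen) in a conductor-like polarizable continuum model of water.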